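Let us put the reactant on the board, with every bond still as drawn: `C=[C:9]([C:5](=O)[OH:3])[C:8](N)=O`. C9 is the carbon in the middle. It carries a methylene end by a double bond, and two carbonyl carbons by single bonds. C5 is the carbon of the acid group and holds the hydroxyl oxygen O3. C8 is the carbon of the amide group and holds the nitrogen.

On the right of the arrow we draw two molecules, `C=[C:9]=[C:5]=O` and `N[C:8](=O)[OH:3]`. Reading across, the hydroxyl group leaves one carbonyl carbon and ends on the other. C8-O3 forms. C8-C9 breaks. C5-O3 breaks. C5-C9 rises to a double bond. The atoms C9, C5, O3 and C8 are the ones that take part, so the reacting atoms close a ring of four.

What do we want to know? Where along the path does the transition state lie? Do the three bonds that are made or lost change as one, or in a sequence? And how high is the climb?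

We need conventions for the walk. For the bonds, bond orders are Wiberg bond orders in the IAO basis and charges are IAO charges. For the energies, energies are given in electronic energy at B3LYP-D3(BJ)/def2-SVP in the gas phase, unless something else is named, and a barrier is counted from the minimum at the reactant end of the path.

Now we step onto the path and look at the four-atom ring: how close has O3 come to C8, and how do its old bond and the carbon-carbon bond stand? The calculation finds that at 24% of the stretch of the path in which the bonds change the electronic energy at B3LYP-D3(BJ)/def2-SVP in the gas phase is 36.7 kcal/mol above the minimum at the reactant end of the path, with C8-O3 at 2.20 Å (bond order 0.06), C8-C9 at 1.53 Å (0.92), C5-O3 at 1.47 Å (0.89).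

Next we ask for the top of the path. The calculation places it like this: the transition state comes at 66% of the stretch of the path in which the bonds change. For the height, the calculation gives a barrier of 88.4 kcal/mol in electronic energy above the minimum at the reactant end of the path at B3LYP-D3(BJ)/def2-SVP in the gas phase. With the energy taken on the same geometries, the calculation gives a barrier of 85.9 kcal/mol in electronic energy above the minimum at the reactant end of the path at ωB97M-V/def2-TZVP//B3LYP-D3(BJ)/def2-SVP in the gas phase.

Now the sequence. O3 has an old partner and a new one, and we ask about these two bonds. The calculation finds that along the path C8-O3 lags behind C5-O3. That leaves the link between C9 and the amide carbon, and here along the path C8-O3 changes before C8-C9.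

We can pin the sequence to places on the path, bond by bond. C5-O3 reaches half of its change at 44% of the stretch of the path in which the bonds change. C8-O3 reaches half of its change at 60% of that stretch. C8-C9 reaches half of its change at 77% of that stretch.

Finally we go to the product end and look at the same three distances, now with the two fragments drawn apart on the board. How much is left between C8 and C9, and where does the energy stand there? The calculation finds that at 99% of the stretch of the path in which the bonds change the electronic energy at B3LYP-D3(BJ)/def2-SVP in the gas phase is 67.0 kcal/mol above the minimum at the reactant end of the path, with C8-O3 at 1.38 Å (bond order 0.99), C8-C9 at 2.23 Å (0.11), C5-O3 at 2.61 Å (0.01).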